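Start with what the drawing settles: `O=[C:2]([N:8]=[N+:6]=[N-:5])[C:9]1(c2ccco2)CC1>>[N:5]#[N:6].O=[C:2]=[N:8][C:9]1(c2ccco2)CC1`. On the left, C2 is a carbonyl carbon. It carries the azide chain N8, N6, N5 on one side and C9 on the other. C9 is a carbon of a three-membered ring, and it also bears a furan ring. On the right, dinitrogen stands apart, and N8 is bonded to both C2 and C9.

As drawn, from left to right, this step is a Curtius rearrangement.

What has to change? C9-N8 forms, C9-C2 breaks and N8-N6 breaks, while C2-N8 rises to a double bond and N5-N6 to a triple bond. The structures name those bonds and say nothing of the cost.

So what could one expect before any energy is known? The forecaster pictured one transition state in which C9 moves onto N8 as the nitrogen molecule departs. It reasoned that the cyclopropane ring and the furan ring should support partial positive charge on the migrating carbon, but it was mistaken about the cyclopropane ring, which stabilises such charge on an attached carbon, not on a ring carbon like C9. The forecaster expected this azide to rearrange somewhat more easily than a simple alkyl acyl azide. The forecaster reasoned that the release of dinitrogen and the making of the isocyanate group should both pay back energy. It judged that the new C9-N8 bond and the stronger C2-N8 linkage should compensate for the lost C9-C2 bond. The forecaster expected a clearly exothermic step.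

Those expectations need numbers, and numbers need terms. Barriers are counted from the reactant at its lowest located minimum; unless something else is named they are given in electronic energy, in the gas phase, at ωB97M-V/def2-TZVP//B3LYP-D3(BJ)/def2-SVP.

How high, then, is the saddle point? The calculation arrives at a barrier of 31.2 kcal/mol in electronic energy above the reactant at its lowest located minimum at ωB97M-V/def2-TZVP//B3LYP-D3(BJ)/def2-SVP in the gas phase. The blind forecast of 26.0 kcal/mol for the barrier in electronic energy above the reactant at its lowest located minimum at ωB97M-V/def2-TZVP//B3LYP-D3(BJ)/def2-SVP in the gas phase came out 5.2 kcal/mol too low.

Is that count tied to its starting point? The minimum at the reactant end of the path is a zero of its own, and from there the calculation has a barrier of 31.2 kcal/mol in electronic energy above the minimum at the reactant end of the path at ωB97M-V/def2-TZVP//B3LYP-D3(BJ)/def2-SVP in the gas phase.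

How much hangs on the level of theory? On the geometries optimised at B3LYP-D3(BJ)/def2-SVP, the saddle point's and those of the minima on both sides, the barrier in electronic energy above the reactant at its lowest located minimum in the gas phase comes to 38.7 kcal/mol at B3LYP-D3(BJ)/def2-SVP, 36.9 kcal/mol at M06-2X/6-31G(d), 34.6 kcal/mol at ωB97X-D/6-311+G(d,p) and 31.2 kcal/mol at ωB97M-V/def2-TZVP. Each of those figures can also be stated as a shift from the level of the geometries. Going from B3LYP-D3(BJ)/def2-SVP to M06-2X/6-31G(d)//B3LYP-D3(BJ)/def2-SVP, in electronic energy in the gas phase, lowers the barrier, counted from the reactant at its lowest located minimum, by 1.8 kcal/mol. A second shift belongs beside it: going from B3LYP-D3(BJ)/def2-SVP to ωB97X-D/6-311+G(d,p)//B3LYP-D3(BJ)/def2-SVP, in electronic energy in the gas phase, lowers the barrier, counted from the reactant at its lowest located minimum, by 4.1 kcal/mol.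

Does the surrounding medium matter? Two continuum descriptions of one solvent come first: going from the gas phase to a conductor-like polarizable continuum model of acetonitrile at B3LYP-D3(BJ)/def2-SVP, in electronic energy, lowers the barrier, counted from the reactant at its lowest located minimum, by 1.7 kcal/mol, and going from the gas phase to the SMD (solvation model based on density) continuum model of acetonitrile at B3LYP-D3(BJ)/def2-SVP, in electronic energy, lowers the barrier, counted from the reactant at its lowest located minimum, by 1.1 kcal/mol. The second solvent again has two descriptions: going from the gas phase to a conductor-like polarizable continuum model of toluene at B3LYP-D3(BJ)/def2-SVP, in electronic energy, moves the barrier, counted from the reactant at its lowest located minimum, by 1.0 kcal/mol, which counts as about the same, and going from the gas phase to the SMD (solvation model based on density) continuum model of toluene at B3LYP-D3(BJ)/def2-SVP, in electronic energy, moves the barrier, counted from the reactant at its lowest located minimum, by 0.4 kcal/mol, which counts as about the same.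

Where does the step lead? The step delivers a reaction energy in electronic energy between the separate, relaxed molecules of the two sides at ωB97M-V/def2-TZVP//B3LYP-D3(BJ)/def2-SVP in the gas phase that comes to -50.8 kcal/mol. The blind forecast of -21.0 kcal/mol for the reaction energy in electronic energy between the separate, relaxed molecules of the two sides at ωB97M-V/def2-TZVP//B3LYP-D3(BJ)/def2-SVP in the gas phase came out 29.8 kcal/mol too high. The path holds a reaction energy in electronic energy between the minima at the two ends of the path at ωB97M-V/def2-TZVP//B3LYP-D3(BJ)/def2-SVP in the gas phase that comes to -51.9 kcal/mol. It also holds a reaction energy in electronic energy between the minima at the two ends of the path at B3LYP-D3(BJ)/def2-SVP in the gas phase that comes to -43.5 kcal/mol.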